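Which groups sit on or next to the reacting atoms of `CC(C)C[C:8]1=[C:5](C(F)(F)F)[N:9](C)[C:1](=[O:6])[C:2]1=O>>CC(C)C[C:8](/[C:5](C(F)(F)F)=[N:9]/C)=[C:2]=O.[C-:1]#[O+:6]`? N9 carries a methyl group, C5 a trifluoromethyl group and C8 an isobutyl group. C1 carries the carbonyl oxygen O6, and C2 carries a carbonyl oxygen of its own.

As drawn, from left to right, this step is a loss of carbon monoxide from a pyrrole-2,3-dione to an imidoylketene.

What is the molecule on the left? `CC(C)CC1=C(C(F)(F)F)N(C)C(=O)C1=O` is a five-membered ring of four carbons and one nitrogen, with one carbon-carbon double bond and two adjacent carbonyl groups.

What stands on the right? There are two molecules. `C/N=C(/C(=C=O)CC(C)C)C(F)(F)F` is an open chain with a carbon-nitrogen double bond and a ketene unit. `[C-:1]#[O+:6]` is carbon monoxide, and its two atoms are C1 and O6.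

Which bonds are gone? Two bonds break, N9-C1 and C1-C2, and C1 is an end of both. O6 is then the one atom bonded to C1.

Which bonds are new? No pair of atoms that stands apart on the left is joined on the right. The new bonds on the right are added bonds between atoms already joined.

Where are those added bonds? N9-C5 rises to a double bond. C2-C8 rises to a double bond, and C2 is now the central carbon of the ketene unit. C8-C5 drops to a single bond. C1-O6 is drawn double on the left and triple on the right, with a formal negative charge on C1 and a formal positive charge on O6.

Throughout this class one molecule becomes two; both reaction energies are differences between the separate, relaxed molecules of the two sides, product side less reactant side; the geometries, the harmonic frequencies and the energies all come from one level, B3LYP-D3(BJ)/def2-SVP in the gas phase. For this step the calculation gives a reaction energy of 40.4 kcal/mol in electronic energy and of 35.7 kcal/mol with zero-point energy: its correction is -4.7 kcal/mol. Every vibration keeps some energy even at absolute zero, its zero-point energy; where one molecule splits, some of its vibrations turn into translation and rotation of the two parts, which takes from the product side's zero-point energy. For the 8,144 computed steps of whatever class in which one molecule becomes two, the largest with 24 non-hydrogen atoms, the median correction is -3.8 kcal/mol, four in five from -5.0 kcal/mol to -2.4 kcal/mol; so a step of no known class is estimated by its electronic reaction energy less 3.8 kcal/mol, with 1.4 kcal/mol as the margin. In this one class 226 steps are counted: median correction -4.8 kcal/mol, four fifths of them between -5.1 kcal/mol and -4.6 kcal/mol; this step lies inside that range. On a further step of the class the estimate of the reaction energy with zero-point energy is its electronic reaction energy less 4.8 kcal/mol, give or take 0.3 kcal/mol, as far as that range reaches from the median; such a margin covers the correction alone and says nothing of how accurate either reaction energy is. This step by the coarser rule: 36.6 kcal/mol, against 35.7 kcal/mol from the calculation, a gap of 0.9 kcal/mol, inside that rule's margin of 1.4 kcal/mol. By the class's median, 40.4 kcal/mol less 4.8 kcal/mol, the estimate for this step is 35.6 kcal/mol: a gap of 0.1 kcal/mol to the computed 35.7 kcal/mol, inside the class's margin of 0.3 kcal/mol; of the two the class's rule lands nearer. With the geometries unchanged, a better level, ωB97M-V/def2-TZVP, gives this step an electronic reaction energy of +30.3 kcal/mol.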